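`N#C[C:4]1=[C:1](C#N)[C@H:3]2[CH2:10][CH2:5][C@@H:11]1[CH:7]=[C:8]2c1ccc(Br)cc1`

Cyano groups sit on C1 and C4, and a para-bromophenyl group sits on C8, in the reaction as drawn: `N#C[C:4]1=[C:1](C#N)[C@H:3]2[CH2:10][CH2:5][C@@H:11]1[CH:7]=[C:8]2c1ccc(Br)cc1>>N#C[c:4]1[c:1](C#N)[cH:3][c:8](-c2ccc(Br)cc2)[cH:7][cH:11]1.[CH2:10]=[CH2:5]`. The step drawn here, read from left to right, is a retro-Diels-Alder loss of an alkene from a bicyclooctadiene to an arene.

The reactant, `N#C[C:1]1=[C:4](C#N)[C@H:11]2[CH:7]=[C:8](c3ccc(Br)cc3)[C@@H:3]1[CH2:10][CH2:5]2`, has two bridgehead carbons, C3 and C11, each bearing one hydrogen, and three two-carbon bridges run between them. The bridge of C1 and C4 is drawn with a double bond and carries the two cyano groups, with C1 bonded to C3 and C4 bonded to C11. The bridge of C7 and C8 is also drawn with a double bond. Here C8, bonded to C3, bears the para-bromophenyl group, and C7, bonded to C11, bears one hydrogen. The third bridge is saturated: it consists of the two methylene carbons C10 and C5, with C10 bonded to C3 and C5 bonded to C11.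

Two bonds break in this step, C3-C10 and C11-C5, and these are the two bonds that tie the saturated bridge to the bridgeheads. C5-C10 rises to a double bond, and the bridge leaves as ethene, `C=C`. C3-C1, C3-C8, C4-C11 and C11-C7, each drawn single in the reactant, gain double-bond character. C1-C4 and C7-C8, each drawn double in the reactant, become bonds of a benzene ring. That ring is what is new in the product, `N#C[c:4]1[cH:11][cH:7][c:8](-c2ccc(Br)cc2)[cH:3][c:1]1C#N`: it runs through C1, C3, C8, C7, C11 and C4, with the cyano groups on the neighbouring atoms C1 and C4, the para-bromophenyl group on C8, and one hydrogen each on C3, C7 and C11.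

Gas phase, electronic energies, barriers from the reactant at its lowest located minimum; the geometries come from B3LYP-D3(BJ)/def2-SVP. +5.8 kcal/mol: by so much this step's barrier moves from B3LYP-D3(BJ)/def2-SVP, 30.9 kcal/mol, to ωB97M-V/def2-TZVP, 36.7 kcal/mol. For that change the class's median is +6.8 kcal/mol over 78 steps computed alike; eight of ten lie between +6.0 kcal/mol and +8.0 kcal/mol; this step lies under the lower end of that span. Add the class's median to a barrier at B3LYP-D3(BJ)/def2-SVP: in eight of ten or more of these steps the sum lay within 1.2 kcal/mol of the barrier at ωB97M-V/def2-TZVP; on a next step of the class allow for as much. Tried on this step: 37.7 kcal/mol expected, 36.7 kcal/mol found at ωB97M-V/def2-TZVP: off by 1.0 kcal/mol, inside the allowance.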